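A: Start with the bonds in `C[C@@H:7](C1OCCO1)[C:3](=O)[CH:9]=[N+:8]=[N-:4]`. C7-C9 forms, C7-C3 breaks and C9-N8 breaks. C7 is the carbon that bears the methyl group, a hydrogen and the dioxolane ring. In the reactant it is bonded to the carbonyl carbon C3; in the product it is bonded to C9. The methyl group and the ring stay on C7, and nothing inside them changes.

B: And C9? As drawn it holds one hydrogen, C3 and the diazo group, with N8 bonded to it and N4 at the far end of that group.

A: C9 gives up N8, and N8 and N4 leave as `[N:8]#[N:4]`. N8-N4 ends as the triple bond of that molecule. The organic product is `C[C@H:7]([CH:9]=[C:3]=O)C1OCCO1`. C3-C9 rises to a double bond there, and C3 keeps its oxygen, so two carbons and an oxygen stand in a row joined by two double bonds.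

B: That covers what has to happen. What is open? Where along the path does the transition state lie? Do the bonds change together or one after the other? How high is the barrier?

A: Let us walk it from the reactant end. Barriers are counted from the minimum at the reactant end of the path; unless something else is named they are given in electronic energy, in the gas phase, at B3LYP-D3(BJ)/def2-SVP. Bond orders are Wiberg bond orders in the IAO basis.

B: Which atoms do we look at along the way?

A: C9 and N8, which have to part. Then C7, which has to leave C3 and bond to C9. At 23% of the stretch of the path in which the bonds change the electronic energy at B3LYP-D3(BJ)/def2-SVP in the gas phase is 40.2 kcal/mol above the minimum at the reactant end of the path, with C7-C9 at 2.36 Å (bond order 0.07), C7-C3 at 1.56 Å (0.87), C9-N8 at 1.92 Å (0.50).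

B: Where, then, is the transition state?

A: The transition state lies at 37% of the stretch of the path in which the bonds change, and judged by how far the bond changes have come, the transition state is early.

B: How do the bonds compare there? Set each of the two carbon-carbon bonds at C7 against C9-N8.

A: At the transition state, C7-C9 is less advanced than C9-N8, and at the transition state, C7-C3 is less advanced than C9-N8.

B: And its height?

A: Reaching it means a barrier in electronic energy above the minimum at the reactant end of the path at B3LYP-D3(BJ)/def2-SVP in the gas phase that comes to 42.5 kcal/mol. Beside it stands a barrier in electronic energy above the minimum at the reactant end of the path at ωB97M-V/def2-TZVP//B3LYP-D3(BJ)/def2-SVP in the gas phase that comes to 32.5 kcal/mol.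

B: Go on toward the product end. What do the distances around C7 and C9 look like past the transition state?

A: Take the same three bonds again. At 50% of the stretch of the path in which the bonds change the electronic energy at B3LYP-D3(BJ)/def2-SVP in the gas phase is 41.1 kcal/mol above the minimum at the reactant end of the path, with C7-C9 at 2.11 Å (bond order 0.29), C7-C3 at 1.67 Å (0.65), C9-N8 at 2.40 Å (0.09).

B: Back to the question of sequence: together, or one after the other?

A: Along the path the bonds change in one stage. As for the order, along the path C7-C9 lags behind C9-N8, and along the path C9-N8 changes before C7-C3.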